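`CC[N+:9](=[CH2:8])[O-:4].FC(F)[C:3]#[CH:2]>>CC[N:9]1[CH2:8][C:3](C(F)F)=[CH:2][O:4]1`

`COC(=O)C[N+:9](=[CH2:8])[O-:4].FC(F)[C:3]#[CH:2]>>COC(=O)C[N:9]1[CH2:8][C:3](C(F)F)=[CH:2][O:4]1`

The two reactions drawn here belong to one class: read from left to right, each is a 1,3-dipolar cycloaddition of a nitrone to an alkyne.

The single change between the two structures stands on N9: the ethyl member carries an ethyl group there, the (methoxycarbonyl)methyl member a methylene bearing a methyl ester. The rest of the nitrone is common to both: N9 carries a formal positive charge, is double-bonded to the methylene carbon C8 and singly bonded to O4, which carries a formal negative charge. The partner in both members is one alkyne, with a terminal C2 bearing hydrogen and an internal C3 bearing a difluoromethyl group. In both members C8-C3 forms and O4-C2 forms, joining the two ends of the nitrone to the two alkyne carbons. C8-N9 drops to a single bond, and C3-C2 is drawn triple in the alkyne and double in the product. No connection between atoms is lost. The changed group is attached directly to N9, which takes on no new partner and stands next to C8 and O4, the two nitrone atoms that each gain a bond. Each product is a neutral five-membered ring of N9, C8, C3, C2 and O4, with the difluoromethyl group on C3 and the group of its member still on N9.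

One set of geometries, from the gas phase, serves both media; at 1.0 kcal/mol or less a gap counts as too close to call; both members' barriers are counted from the separated molecules; the numbers compared are electronic energies at B3LYP-D3(BJ)/def2-SVP.

In the gas phase the barrier is 3.5 kcal/mol for the ethyl member and 2.4 kcal/mol for the (methoxycarbonyl)methyl member, a gap of 1.1 kcal/mol with the (methoxycarbonyl)methyl member as the lower.

The ethyl member's barrier stands at 6.9 kcal/mol and the (methoxycarbonyl)methyl member's at 7.2 kcal/mol in a conductor-like polarizable continuum model of acetonitrile; the gap, 0.3 kcal/mol, is too close to call.

The change from the gas phase to the conductor-like model of acetonitrile moves the ethyl member's barrier by +3.4 kcal/mol and the (methoxycarbonyl)methyl member's by +4.8 kcal/mol; the gap between the two, counted as the (methoxycarbonyl)methyl member's barrier less the ethyl member's, changes from -1.1 kcal/mol to +0.3 kcal/mol, by 1.4 kcal/mol.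

Across 266 counted pairs of 274 reactions in this class, barriers move by 4.0 kcal/mol in the median, gaps by 0.4 kcal/mol, each taken without its sign; in eight of ten pairs the gap moves by 0.8 kcal/mol at most; among the 183 pairs with a called gap in the gas phase the order is the same in the conductor-like model of acetonitrile for 162, the other way round for 1 and too close to call for 20; the count takes in this pair too.

Turning to a further pair of the class, the gap in the gas phase stands for the gap in the conductor-like model of acetonitrile, give or take 0.8 kcal/mol in eight cases of ten; against a gap's 0.4 kcal/mol, a barrier's own median move is 4.0 kcal/mol: twice as much or more; these numbers are on the change of medium alone, not on how true the continuum model is.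

This pair's gap moves by 1.4 kcal/mol, beyond the allowance of 0.8 kcal/mol; the order of the two is called in the gas phase and too close to call in the conductor-like model of acetonitrile.

How often such an estimate holds was counted on some computed cases of the class; for further cases it may hold less often.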